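In `O=[CH:7][CH2:8]CO>>[H][H].O=[C:7]=[CH:8]CO`, H8-H7 forms. C8-H8 breaks, and C7-H7 breaks. C8-C7 rises to a double bond. Steps of two public data sets, computed anew, with the same pattern of forming, breaking and order-changing bonds between the same elements make up its class. The reactant `O=[CH:7][CH2:8]CO` is a neutral aldehyde with a chain of three carbon atoms and a hydroxyl group on the carbon at the end opposite the carbonyl group. C7 is the carbonyl carbon: it carries the doubly bonded oxygen, the hydrogen H7 and the bond to C8. C8 is the methylene carbon next to it: it carries H8, a second hydrogen that stays in place, and the hydroxymethyl group. The two departing hydrogen atoms therefore sit on neighbouring carbon atoms, H7 on C7 and H8 on C8. The step has one reactant and two products, and no further molecule takes part. The carbon-oxygen double bond and the hydroxymethyl group stand unchanged on both sides of the arrow, so the change is confined to C7, C8, H8 and H7. At the saddle point these reacting atoms form a ring of four atoms. H8 and H7 leave as the dihydrogen molecule `[H][H]`. The organic product `O=[C:7]=[CH:8]CO` is a ketene: C7 now bears the oxygen and a double bond to C8, and C8 bears one hydrogen and the hydroxymethyl group. Gas phase, electronic energies, barriers from the minimum at the reactant end of the path; the geometries come from B3LYP-D3(BJ)/def2-SVP. At M06-2X/def2-TZVP this step's barrier is 84.5 kcal/mol, at ωB97M-V/def2-TZVP 84.5 kcal/mol: a move by 0.0 kcal/mol. For that change the class's median is -0.5 kcal/mol over 89 steps computed alike; eight of ten lie between -2.1 kcal/mol and +0.2 kcal/mol; this step lies inside that span. A small median move, -0.5 kcal/mol: what counts on a next step of this class computed alike is the allowance, 1.6 kcal/mol around the barrier at M06-2X/def2-TZVP with the median added: it held in eight of ten or more of these steps. On this step itself 84.5 kcal/mol with the median added gives 84.0 kcal/mol, 0.5 kcal/mol from the 84.5 kcal/mol at ωB97M-V/def2-TZVP: within that allowance; with nothing added the two barriers lie 0.0 kcal/mol apart; this step is itself among the 89 steps counted.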